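Let us start with what stands on the board, `C[Si](C)(C)/[C:5](=[CH:2]/[CH:8]=[CH2:7])[CH:3]=[CH2:4]>>C[Si](C)(C)[C:5]1=[CH:3][CH2:4][CH2:7][CH:8]=[CH:2]1`. The reactant `[CH2:7]=[CH:8]/[CH:2]=[C:5](\[CH:3]=[CH2:4])[Si](C)(C)C` is an open chain of six carbon atoms that runs from C4 through C3, C5, C2 and C8 to C7, with three double bonds drawn along it. The trimethylsilyl group sits on C5, an inner atom of the chain; the two ends, C4 and C7, are plain methylene ends. In the product `C[Si](C)(C)[C:5]1=[CH:3][CH2:4][CH2:7][CH:8]=[CH:2]1` the ends are joined, so a six-membered ring has closed. C7-C4 forms. C7-C8, C2-C5 and C3-C4 each drop to a single bond, while C8-C2 and C5-C3 each rise to a double bond.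

What would one say with no number at hand? The forecaster pictured one closed loop of six electrons with no intermediate. The forecaster reasoned that a silyl group on an inner carbon that keeps its hybridisation should touch the new bond only weakly in electronic terms. It reasoned that the group's size would push the open chain toward the coiled shape it needs for closure, and that silicon might polarise the neighbouring double bond a little. The barrier was therefore expected to lie somewhat under that of an unsubstituted triene. For the reaction energy the forecaster thought of one pi bond traded for one sigma bond, with the diene's conjugation expected to stay, and some relief around silicon expected to add to the descent.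

Now we need a convention: what follows is electronic energy at ωB97M-V/def2-TZVP on geometries from B3LYP-D3(BJ)/def2-SVP in the gas phase wherever nothing else is named, with each barrier counted from the reactant at its lowest located minimum. For the climb to the saddle point we write down a 29.0 kcal/mol barrier in electronic energy above the reactant at its lowest located minimum at ωB97M-V/def2-TZVP//B3LYP-D3(BJ)/def2-SVP in the gas phase. On that height, the blind forecast of 28.0 kcal/mol for the barrier in electronic energy above the reactant at its lowest located minimum at ωB97M-V/def2-TZVP//B3LYP-D3(BJ)/def2-SVP in the gas phase lies 1.0 kcal/mol under the calculated value and counts as a hit. The blind forecast of -16.0 kcal/mol for the reaction energy in electronic energy between the separate, relaxed molecules of the two sides at ωB97M-V/def2-TZVP//B3LYP-D3(BJ)/def2-SVP in the gas phase lies 5.7 kcal/mol over the calculated value.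

Next we walk through the kinds of energy. With zero-point energy the calculation has a 28.9 kcal/mol barrier in electronic energy with zero-point energy above the reactant at its lowest located minimum at ωB97M-V/def2-TZVP//B3LYP-D3(BJ)/def2-SVP in the gas phase. The enthalpy of activation is the electronic climb plus the difference in zero-point and thermal energy between saddle point and reactant. For this closure it comes out as a 28.2 kcal/mol barrier in enthalpy above the reactant at its lowest located minimum at ωB97M-V/def2-TZVP//B3LYP-D3(BJ)/def2-SVP in the gas phase. Then comes a 29.1 kcal/mol barrier in free energy (harmonic, 1 atm) above the reactant at its lowest located minimum at ωB97M-V/def2-TZVP//B3LYP-D3(BJ)/def2-SVP in the gas phase. As for the low modes, going from electronic energy to free energy (low modes after Grimme, 1 atm) at B3LYP-D3(BJ)/def2-SVP in the gas phase moves the barrier, counted from the reactant at its lowest located minimum, by 0.5 kcal/mol, which counts as about the same. We also change the level on fixed geometries: with the saddle point and the minima on both sides kept as optimised at B3LYP-D3(BJ)/def2-SVP, the barrier in electronic energy above the reactant at its lowest located minimum in the gas phase comes to 25.7 kcal/mol at B3LYP-D3(BJ)/def2-SVP, 27.3 kcal/mol at B3LYP/6-31G(d), 29.1 kcal/mol at ωB97X-D/def2-TZVP and 29.0 kcal/mol at ωB97M-V/def2-TZVP. Against the geometry's own level, set against B3LYP-D3(BJ)/def2-SVP, ωB97X-D/def2-TZVP//B3LYP-D3(BJ)/def2-SVP raises the barrier, counted from the reactant at its lowest located minimum, by 3.4 kcal/mol, both in electronic energy in the gas phase. The figure we leave on the board for the other standard state is a 29.4 kcal/mol barrier in free energy (low modes after Grimme, 1 M) above the reactant at its lowest located minimum at ωB97M-V/def2-TZVP//B3LYP-D3(BJ)/def2-SVP in the gas phase.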